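In `c1coc([C@@H:7]([CH:5]=[CH2:6])[O:2][C:3]#[N:9])c1>>c1coc(/[CH:7]=[CH:5]/[CH2:6][N:9]=[C:3]=[O:2])c1`, the bond to make is N9-C6 and the bond to break is O2-C7. As drawn, from left to right, this step is a [3,3]-sigmatropic rearrangement of an allylic cyanate or thiocyanate to an isocyanate or isothiocyanate.

Reactant first: `[CH2:6]=[CH:5][C@@H:7]([O:2][C:3]#[N:9])c1ccco1`, a single neutral molecule with no formal charges drawn. C7 is its stereocentre and carries four different things: one hydrogen, O2, the vinyl carbon C5, and a furan ring, attached through the ring carbon next to the ring oxygen. The furan is a five-membered ring of four carbons and one oxygen. None of its atoms carries a label, and none of its bonds changes in the drawn reaction. C5 bears one hydrogen and is double-bonded to C6, a methylene end with two hydrogens. O2 joins C7 to C3, and C3 is triply bonded to N9, so the cyano group hangs on oxygen. N9 is the terminal atom of that chain and bears nothing else.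

At the saddle point the reacting atoms form a ring of six: C7, C5, C6, N9, C3 and O2.

Besides the new N9-C6 bond and the loss of O2-C7, four bonds change order as drawn. C3-O2 rises to a double bond. C7-C5 rises to a double bond. N9-C3 drops to a double bond from the triple bond of the reactant. C5-C6 drops to a single bond.

The product is `[O:2]=[C:3]=[N:9][CH2:6]/[CH:5]=[CH:7]/c1ccco1`. New in it is the isocyanate group, with C3 double-bonded to both N9 and O2 and bearing no hydrogen, held through N9 on the methylene carbon C6. Also new is the double bond between C5 and C7, drawn trans, with the furan ring on C7 and C6 on C5. C5 and C7 each bear one hydrogen, and C7 is no longer a stereocentre.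

B3LYP-D3(BJ)/def2-SVP, gas phase, for energies, geometries and harmonic frequencies alike; in this class one molecule passes through the saddle point, and both barriers count from the reactant at its lowest located minimum. The energy that vibrations keep at absolute zero, the zero-point energy, differs between starting point and saddle point: that difference is added. The barrier goes from 6.6 kcal/mol in electronic energy to 5.6 kcal/mol with zero-point energy: by -1.0 kcal/mol. 168 reactions of the class are counted: their median correction is -0.9 kcal/mol, and four of five run from -1.4 kcal/mol to -0.6 kcal/mol. What to try on a further reaction of the class: take off 0.9 kcal/mol, allow a margin of 0.5 kcal/mol; at least four cases in five stayed inside that. Here: 5.7 kcal/mol with the median correction, 5.6 kcal/mol by the calculation: 0.1 kcal/mol apart, inside the margin.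

How often such an estimate holds was counted on some computed cases of the class; for further cases it may hold less often.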